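`CC[C@@:2]1([Cl:5])[N:9]=[N:7]1`

Follow the reactant drawn below along its path to the two fragments, and state which bonds change, where the transition state lies and how high the barrier stands.

Two bonds have to break, C2-N9 and C2-N7, and the drawing holds no bond that forms. The reaction as drawn is `CC[C@@:2]1([Cl:5])[N:9]=[N:7]1>>CC[C:2][Cl:5].[N:9]#[N:7]`. Read the left side atom by atom. C2 carries Cl5 and an ethyl group, and it is joined to both N9 and N7. N9 and N7 are joined to each other by a double bond. The ring of the reactant has three atoms. Now read the right side. C2 still carries Cl5 and the ethyl group, it is joined to neither nitrogen, and it is drawn with two bonds only. N9 and N7 stand apart as a small molecule of their own, joined by a triple bond. The link between N9 and N7 is never cut in the drawing, and the two nitrogen atoms leave as one unit. The step drawn here, read from left to right, is a loss of dinitrogen from a diazirine to a carbene.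

The path runs from the ring at the reactant end to the separate fragments at the product end, and it is told here through its energies and through the two bonds to C2. Throughout, barriers are counted from the minimum at the reactant end of the path; unless something else is named they are given in electronic energy, in the gas phase, at B3LYP-D3(BJ)/def2-SVP. In what comes next, bond orders are Wiberg bond orders in the IAO basis.

Where does the transition state lie? The transition state lies at 35% of the stretch of the path in which the bonds change. How far have the bond changes come there? Judged by how far the bond changes have come at the transition state, 41% on average (under 40% early, over 60% late), the transition state is central; the per cent of the stretch says where it lies on the way, which is another measure. What do C2-N9 and C2-N7 look like at that place on the path? 35% into the stretch of the path in which the bonds change, the electronic energy at B3LYP-D3(BJ)/def2-SVP in the gas phase stands at 34.2 kcal/mol above the minimum at the reactant end of the path; C2-N9 is 1.76 Å long (bond order 0.64), C2-N7 is 2.07 Å long (0.51). How high is the barrier? The calculation gives a barrier in electronic energy above the minimum at the reactant end of the path at B3LYP-D3(BJ)/def2-SVP in the gas phase that comes to 34.2 kcal/mol, and beside it a barrier in electronic energy above the minimum at the reactant end of the path at ωB97M-V/def2-TZVP//B3LYP-D3(BJ)/def2-SVP in the gas phase that comes to 35.0 kcal/mol.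

The atoms to look at next are still C2, N9 and N7. Along the path the bonds change in one stage. What has become of C2-N9 and C2-N7 at the far side of the stretch? 98% into the stretch of the path in which the bonds change, the electronic energy at B3LYP-D3(BJ)/def2-SVP in the gas phase stands at 17.3 kcal/mol above the minimum at the reactant end of the path; C2-N9 is 2.51 Å long (bond order 0.06), C2-N7 is 2.77 Å long (0.04). The point at 98% of that stretch is not the path's end: its energy stands 4.9 kcal/mol above the minimum at the product end of the path. The step as drawn carries a reaction energy of 12.4 kcal/mol in electronic energy between the minima at the two ends of the path at B3LYP-D3(BJ)/def2-SVP in the gas phase.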